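`O=[C:9]=[CH:8]Cl.COC(C[CH:1]=[O:2])OC>>COC(C[C@@H:1]1[C@H:8](Cl)[C:9](=O)[O:2]1)OC`

`O=[C:9]=[CH:8]F.COC(C[CH:1]=[O:2])OC>>COC(C[C@H:1]1[C@@H:8](F)[C:9](=O)[O:2]1)OC`

The two reactions shown share their class: either one, taken from left to right as drawn, is a [2+2] cycloaddition of a ketene with a carbonyl compound to a beta-lactone.

The chloro member and the fluoro member differ in one group, the halogen atom on C8: chlorine in the chloro member, fluorine in the fluoro member. The left-hand side of each reaction holds two separate molecules. One is a ketene, in which C8 carries the halogen atom and a hydrogen atom and is doubly bonded to C9, and C9 is doubly bonded to its oxygen atom. The other is an aldehyde, identical in both members, whose carbon C1 is doubly bonded to O2 and is joined through a methylene group to a carbon bearing two methoxy groups. The right-hand side of each reaction holds one molecule, a beta-lactone with a four-membered ring. Its ring runs from C1 through C8, C9 and O2 back to C1. The bonds C8-C1 and C9-O2 are new on the right-hand side. C8-C9 drops to a single bond, and C1-O2 drops to a single bond. The halogen atom stands directly on C8 on both sides: on the left-hand side at the end of the ketene, on the right-hand side on the ring carbon between C1 and C9.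

A difference of 1.0 kcal/mol or less is too close to call; above that, the lower reaction energy is the more negative or less positive one; the structures of reactants and products were optimised once, at B3LYP-D3(BJ)/def2-SVP, and both levels use them; one definition serves both members: right-hand side less left-hand side, taken between the separate, relaxed molecules of the two sides; what is compared throughout is the electronic reaction energy in the gas phase.

For the reaction energy at B3LYP/def2-SVP the calculation returns -32.9 kcal/mol for the chloro member and -42.1 kcal/mol for the fluoro member: the fluoro member is lower in reaction energy by 9.2 kcal/mol.

The chloro member has a reaction energy of -39.0 kcal/mol at B3LYP-D3(BJ)/def2-SVP, the fluoro member one of -46.5 kcal/mol; the difference comes to 7.5 kcal/mol, and the lower value belongs to the fluoro member.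

Run the fluoro member's reaction forwards and the chloro member's backwards, on paper: the energy of that exchange is the fluoro member's reaction energy less the chloro member's.

The shifts from B3LYP/def2-SVP to B3LYP-D3(BJ)/def2-SVP are -6.1 kcal/mol (the chloro member) and -4.4 kcal/mol (the fluoro member); the difference reads -9.2 kcal/mol at B3LYP/def2-SVP and -7.5 kcal/mol at B3LYP-D3(BJ)/def2-SVP and so changes by 1.7 kcal/mol.

For 461 counted pairs from 357 reactions of the class, 0.9 kcal/mol is the median size of a difference's change, 5.4 kcal/mol that of a reaction energy's shift; in eight pairs out of ten the change is 1.5 kcal/mol or less; a lower member can be named at B3LYP/def2-SVP in 396 pairs: at B3LYP-D3(BJ)/def2-SVP the same member is lower in 379, the other in none, and the call is too close in 17; this pair is one of the pairs counted for the class.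

Looking ahead to the next pair of this class, carry the difference at B3LYP/def2-SVP over unchanged; eight times out of ten the difference at B3LYP-D3(BJ)/def2-SVP lies within 1.5 kcal/mol of that; in 379 of the 396 ranked pairs the lower member stays the same; for a single reaction energy the median shift is 5.4 kcal/mol: at least twice a difference's 0.9 kcal/mol; the 1.5 kcal/mol reflects how the differences scatter, not how accurate either level is.

The rule, applied to this pair, misses by 1.7 kcal/mol, outside the 1.5 kcal/mol allowed; the fluoro member stays the lower member, at B3LYP/def2-SVP and at B3LYP-D3(BJ)/def2-SVP.

How often such an estimate holds was counted on some computed cases of the class; for further cases it may hold less often.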